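The groups at the reacting atoms can be read off the reaction as drawn: `C/[N:5]=[N+:8](\C)[N-:2]c1c(F)c(F)c(F)c(F)c1F.Br[C:4]#[CH:7]>>C[N:5]1[N:8](C)[N:2](c2c(F)c(F)c(F)c(F)c2F)[C:4](Br)=[CH:7]1`. The step drawn here, read from left to right, is a 1,3-dipolar cycloaddition of an azimine to an alkyne. The azimine is an open chain of three nitrogen atoms, N5, N8 and N2. N5 bears a methyl group and is drawn with a double bond to N8, which bears the second methyl group and a formal positive charge. N2, at the other end of the chain, bears a formal negative charge and a pentafluorophenyl group: a benzene ring with fluorine on each of its five remaining carbons, two of them directly flanking the carbon attached to N2. The other molecule is bromoacetylene, a two-carbon alkyne. Its triple bond joins C4, which bears bromine, to C7, which bears hydrogen. The two ends of the nitrogen chain are the atoms that meet the alkyne. Two bonds form: N5-C7 joins the methyl-bearing end to the hydrogen-bearing carbon, and N2-C4 joins the aryl-bearing end to the bromine-bearing carbon. N8 forms no new bond. N5-N8 drops to a single bond, and C7-C4, a triple bond in the alkyne, is drawn as a double bond in the product. N8-N2 is a single bond in both drawings. The product is a five-membered ring of N5, N8, N2, C4 and C7 in which every atom is formally neutral, each nitrogen keeps its own substituent, C4 bears bromine and C7 bears hydrogen. Both barriers are electronic energies in the gas phase, counted from the separated molecules, on geometries from B3LYP-D3(BJ)/def2-SVP. Between B3LYP-D3(BJ)/def2-SVP and B3LYP-D3(BJ)/def2-TZVP this step's barrier moves by +5.2 kcal/mol: from 11.8 kcal/mol to 17.0 kcal/mol. The class's own record, 255 steps computed alike: a median move of +5.2 kcal/mol, eight of ten from +3.7 kcal/mol to +6.3 kcal/mol: this step lies inside that span. Add the class's median to a barrier at B3LYP-D3(BJ)/def2-SVP: in eight of ten or more of these steps the sum lay within 1.5 kcal/mol of the barrier at B3LYP-D3(BJ)/def2-TZVP; on a next step of the class allow for as much. On this step itself 11.8 kcal/mol with the median added gives 17.0 kcal/mol, 0.0 kcal/mol from the 17.0 kcal/mol at B3LYP-D3(BJ)/def2-TZVP: within that allowance.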